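I read the structures before anything else. The ketene `C=[C:1]=[O:4]` has C1 in the middle: a methylene end on one side, O4 on the other. The second reactant `C=[C:5]1O[N:7]1C` is a three-membered ring made of C5, an oxygen and N7. C5 carries a methylene group outside the ring. N7 carries a methyl group. The product `C=[C:1]1[O:4][C:5](=C)O[N:7]1C` is a five-membered ring, and both methylene groups sit outside it.

Which bonds change? N7-C1 forms. C5-O4 forms. N7-C5 breaks. In the product, C1 and O4 stand between N7 and C5 in the ring.

What would one expect from the drawing alone? The forecaster reasoned that positive charge building on C5 would be steadied by the lone pair of the neighbouring ring oxygen and, mistakenly, that the charge would spread onto the methylene group, whose π bond in fact lies at right angles to the emptying orbital and cannot conjugate with it. It reasoned that N7-C5 should therefore be easy to cleave and should be stretched well beyond its ring length at the saddle point. The forecaster pictured N7 as the nucleophile toward C1, with the new bond expected to be only partly made there. It concluded that the cleavage would be further along than the formation of N7-C1. For the barrier the forecaster thought that the opening of the small ring and the steadied charge on C5 should keep it moderate, while it thought the making of two bonds and the loss of the cumulated system should keep it from being small.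

The RGD1 data set reports no path followed from this saddle point at a DFT level; it assigned the saddle point to this reaction with a trained classifier. The saddle point and the energies are the set's: electronic energies at B3LYP-D3/TZVP in the gas phase, each side as the set optimised it, each molecule on its own. Ours, at B3LYP-D3(BJ)/def2-SVP on the set's geometries, are the bond orders (Wiberg, IAO basis) and the IAO charges.

Now I look at the saddle point, where the reacting atoms form a ring of four atoms. The optimised structure has 1.47 Å for N7-C1 and 1.97 Å for C5-O4 and 1.61 Å for N7-C5 at the transition state. On the new bond to nitrogen: the forecast of 2.05 Å for N7-C1 came out 0.58 Å too long. For the ring bond, the forecast of 2.00 Å for N7-C5 came out 0.39 Å too long.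

How far has each bond come? N7-C1 stands at 82% of its change in bond order, and N7-C5 stands at 41% of its change in bond order. The forecast that N7-C5 would be further along than N7-C1 at the transition state does not hold: at the transition state, N7-C1 is further along than N7-C5; by the shares of their change, 82% for N7-C1 and 41% for N7-C5. The other new bond is next: C5-O4 stands at 34% of its change in bond order. I set the two forming bonds side by side: the bond order of C5-O4 at the transition state, 0.35, is smaller than that of N7-C1, 0.90. The ketene's own carbon-oxygen bond shows a bond order of 1.29 for C1-O4 at the transition state. Where does the saddle point sit between the two sides? On average the three forming and breaking bonds stand at 53% of their change in bond order, and the saddle point is central.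

How high is it? The calculation finds a 36.7 kcal/mol barrier above the separate reactants. The blind forecast of 28.0 kcal/mol for the barrier came out 8.7 kcal/mol too low. Comparing the two sides yields a reaction energy that comes to -32.1 kcal/mol. The way back has a reverse barrier above the product that comes to 68.8 kcal/mol.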